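`Oc1c[cH:5][n:1][nH]1`

Read off the drawing: H5 sits on C5, N1 next to it is a bare ring nitrogen, and the hydroxyl group stands on a carbon one atom removed from both: `Oc1c[cH:5][n:1][nH]1>>O[c+]1c[c-:5][nH:1][nH]1`. A class here gathers steps in which the same bonds change; in this step a hydrogen-nitrogen bond forms and a carbon-hydrogen bond breaks; its fellow members are steps that start from one molecule, from two public data sets, recomputed here. For the class it counts which bonds change and which of them share an atom, nothing else in the molecule; no member has more than 9 non-hydrogen atoms.

The reactant is a neutral five-membered ring of three carbons and two adjacent nitrogens. Beyond N1 the ring continues to the second nitrogen, which carries its own hydrogen, and then to the hydroxyl-bearing carbon. An unlabelled carbon with one hydrogen links that carbon back to C5. The atoms that trade the hydrogen are directly bonded to each other, so H5 crosses a single ring bond between C5 and N1. C5-H5 breaks and N1-H5 forms in the same step. In the product N1 bears the former H5, so both ring nitrogens now carry a hydrogen. C5 now has no hydrogen and is drawn with a formal minus charge. The hydroxyl-bearing carbon is drawn with a formal plus charge. The two formal charges cancel, so the product as drawn is neutral overall and an isomer of the reactant.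

Both barriers are electronic energies in the gas phase, counted from the minimum at the reactant end of the path, on geometries from B3LYP-D3(BJ)/def2-SVP. The barrier of this step: 79.0 kcal/mol at B3LYP-D3(BJ)/def2-SVP; 76.6 kcal/mol at ωB97M-V/def2-TZVP; the move, -2.4 kcal/mol. Of its class 223 steps are computed alike: for them that move has a median of -0.8 kcal/mol, and eight of ten lie between -2.2 kcal/mol and +1.9 kcal/mol: this step lies under the lower end of that span. A median move of -0.8 kcal/mol is less than the scatter around it: the allowance counts for more than the median; take the barrier at B3LYP-D3(BJ)/def2-SVP of a next step computed alike and add the median of its class; the barrier at ωB97M-V/def2-TZVP should lie within 2.7 kcal/mol of that: eight of ten or more of the counted steps lay inside. With nothing added this step's barriers at B3LYP-D3(BJ)/def2-SVP and at ωB97M-V/def2-TZVP lie 2.4 kcal/mol apart; with the median added the sum reads 78.2 kcal/mol and misses by 1.6 kcal/mol: within the allowance; the allowance is the greater distance from the median to an end of the span, so a step past the end nearer the median may still lie within it. The 223 steps counted include this step.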